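The question is this: for the step `C[O:2]/[C:6](C)=N\[CH:5]=[C:9](/C)O>>C[O:2][C:9](C)(O)[CH:5]1N=[C:6]1C`, how high is the barrier, how long are the changing bonds at the transition state, and where on the path does that transition state stand?

The forecaster thought at once of a concerted shift of the methoxy oxygen through four centers, O2, C6, C5 and C9. The drawn structures give the frame. In the reactant O2 carries a methyl group and sits on C6, C6 is double-bonded to the nitrogen, the nitrogen is bonded to C5, and C5 is double-bonded to C9, which bears a methyl group and a hydroxyl group. In the product O2 sits on C9, which now has four single bonds, and C5, C6 and the nitrogen make a three-membered ring. So C6-C5 forms, C9-O2 forms, C6-O2 breaks and C9-C5 drops to a single bond.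

The forecaster reasoned that the oxygen would have to slide across while its lone pairs could not overlap well with both carbons at once. It reasoned that the closing of the small ring would add to the cost of the step. The forecaster concluded that both features should raise the barrier. It thought the product should be less stable than the open reactant, with conjugation lost and a small ring created. The forecaster inferred that the transition state should resemble the product and stand late on the path. It expected C6-C5 to be fairly short already at that point. It expected C6-O2 to be well stretched by then, to a similar length. It guessed a figure for the barrier and one for each of these two lengths.

Now the calculation, beginning with the bond that breaks. The reactant has a C6-O2 distance of 1.37 Å at the reactant end of the path. At the transition state the optimised structure shows a C6-O2 distance of 1.73 Å at the transition state. The forecast of 2.05 Å for C6-O2 was 0.32 Å too long. The new ring bond comes next: the same structure has a C6-C5 distance of 1.51 Å. The forecast of 1.95 Å for C6-C5 was 0.44 Å too long. Toward the product this bond reaches a C6-C5 distance of 1.45 Å at the product end of the path. For C9-O2 the saddle point has a C9-O2 distance of 2.29 Å at the transition state, and the path ends with a C9-O2 distance of 1.43 Å at the product end of the path. C6-O2 at the transition state, 1.73 Å, is shorter than C9-O2, 2.29 Å. The structure is a saddle point with a single imaginary frequency of 427i cm-1.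

Now the energies. The level is B3LYP-D3(BJ)/def2-SVP in the gas phase and the energies are given in electronic energy, unless something else is named; a barrier is counted from the minimum at the reactant end of the path. The step as a whole comes to a reaction energy of 19.6 kcal/mol in electronic energy between the minima at the two ends of the path at B3LYP-D3(BJ)/def2-SVP in the gas phase. The climb to the saddle point comes out as a 73.6 kcal/mol barrier in electronic energy above the minimum at the reactant end of the path at B3LYP-D3(BJ)/def2-SVP in the gas phase. The blind forecast of 50.0 kcal/mol for the barrier in electronic energy above the minimum at the reactant end of the path at B3LYP-D3(BJ)/def2-SVP in the gas phase was 23.6 kcal/mol too low.

How far have the bonds come? By bond order is meant the Wiberg bond order in the IAO basis, by charge the IAO charge. The saddle point carries a bond order of 0.79 for C6-C5 at the transition state, a bond order of 0.52 for C6-O2 and a bond order of 0.16 for C9-O2. The carbon-carbon bond of the old enol part stands at a bond order of 1.14 for C9-C5. C6-C5 stands at 81% of its change in bond order, and C6-O2 stands at 50% of its change in bond order. C9-O2 stands at 16% of its change in bond order. The structure has a synchronicity of 0.67 at the transition state.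

Charges give a second view of the moving oxygen and its new partner. On O2 the calculation has -0.34 e on O2 at the reactant end of the path and -0.51 e on O2 at the transition state. On C9 the pair is 0.18 e on C9 at the reactant end of the path and 0.40 e on C9 at the transition state.

In the motion across the saddle point, C6-O2 makes up 61% of the stretching of the three forming and breaking bonds in the imaginary mode. C9-O2 makes up 33% of the stretching of the three forming and breaking bonds in the imaginary mode, and C6-C5 makes up 6% of the stretching of the three forming and breaking bonds in the imaginary mode. As to the sequence, along the path C6-O2 lags behind C6-C5, and along the path C6-C5 changes before C9-O2. The path has a single stage. On average the three forming and breaking bonds stand at 49% of their change in bond order at the transition state. On position, the blind forecast that the transition state would be late does not hold: the transition state is central.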